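The forecaster could see the structures, the bonds that change, the level and the medium, and it could see no number of the calculation. The step in question is `F[C@H:8]([CH:9]=[CH2:5])[C@@H:3](F)[CH:2]=[CH2:7]>>F/[CH:8]=[CH:9]\[CH2:5][CH2:7]/[CH:2]=[CH:3]\F`. The step drawn here, read from left to right, is a Cope rearrangement.

What can be read from the drawing alone? C8 and C3 are bonded to each other, and each carries one fluorine. C8 also bears C9, which is doubly bonded to C5. C3 also bears C2, which is doubly bonded to C7. C5-C7 forms. C8-C3 breaks. C9-C8 rises to a double bond, and so does C3-C2. C5-C9 drops to a single bond, and so does C2-C7. The atoms C5, C9, C8, C3, C2 and C7 make up the ring of the transition state, and its shape is the boat.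

Three things cannot be read from the drawing: how high the climb is, how long the two changing bonds are at the saddle point, and where on the path that saddle point stands.

The forecaster reasoned that the boat would cost energy through repulsion between the middle carbons C9 and C2 and through eclipsing along C8-C3 and C5-C7. It argued that the fluorines would gain conjugation with the new double bonds, and it expected this to offset part of that cost. The forecaster concluded that the barrier should lie somewhat above that of the unsubstituted parent in the boat. The forecaster thought that a fluorine on each end of the breaking bond would weaken C8-C3 and make the transition state somewhat dissociative. It expected C8-C3 to be stretched further than C5-C7, since the forming end would carry only hydrogens. It judged that the two lengths would be unequal without being extreme. It concluded that the transition state would be central.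

Each of these claims needs its own test, and the first test is whether there is a true saddle point to talk about. The optimised structure carries a single imaginary frequency of 488i cm-1.

How far does the breaking bond stretch? The path takes it from C8-C3 at 1.53 Å at the reactant end of the path to C8-C3 at 2.29 Å at the transition state. The forecast of 2.30 Å for C8-C3 was 0.01 Å too long, which counts as a hit.

And the bond that forms? On the way to C5-C7 at 1.54 Å at the product end of the path, the saddle point has C5-C7 at 2.35 Å at the transition state. The forecast of 2.10 Å for C5-C7 was 0.25 Å too short. The guess that C8-C3 would be stretched further than C5-C7 did not hold, as C5-C7 is slightly longer at the saddle point.

Lengths place the atoms, and a further measure is needed for how much bonding is there. In what comes next, by bond order is meant the Wiberg bond order in the IAO basis, by charge the IAO charge, at B3LYP-D3(BJ)/def2-SVP. The saddle point has C5-C7 with a bond order of 0.32 at the transition state and C8-C3 with a bond order of 0.34. The ring bonds beside the breaking one stand at C9-C8 with a bond order of 1.41 and C3-C2 with a bond order of 1.41. The two remaining ring bonds stand at C5-C9 with a bond order of 1.53 and C2-C7 with a bond order of 1.52.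

Where do these values lie between the two ends of the path? Here, C5-C7 has made 32% of its change in bond order, and C8-C3 has made 64% of its change in bond order. On average the two forming and breaking bonds stand at 48% of their change in bond order, with a synchronicity of 0.67 at the transition state. The blind forecast that the transition state would be central holds: this is a central transition state.

How do the two bonds stand to each other? At the transition state, C8-C3 is further along than C5-C7, and along the path C5-C7 lags behind C8-C3. The motion across the saddle point can be asked the same question: C5-C7 makes up 43% of the stretching of the two forming and breaking bonds in the imaginary mode, and C8-C3 makes up 57% of the stretching of the two forming and breaking bonds in the imaginary mode. Is there a stop on the way? Along the path the bonds change in one stage.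

Charge on the reacting carbons is the next thing to check. The calculation has 0.18 e on C8 at the reactant end of the path and 0.14 e on C8 at the transition state. The far end of the ring has -0.28 e on C5 at the reactant end of the path and -0.27 e on C5 at the transition state.

What remains is the energy, and before any value means anything it has to be settled what is counted. Here the level is ωB97M-V/def2-TZVP//B3LYP-D3(BJ)/def2-SVP in the gas phase, the energies are given in electronic energy and a barrier is counted from the reactant at its lowest located minimum, unless something else is named. Does the step pay for itself? Its balance is a reaction energy that comes to -0.9 kcal/mol between the reactant and the product, each at its lowest located minimum, in electronic energy at ωB97M-V/def2-TZVP//B3LYP-D3(BJ)/def2-SVP in the gas phase.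

Does the surrounding medium matter for the climb? At B3LYP-D3(BJ)/def2-SVP, in electronic energy, the SMD (solvation model based on density) continuum model of acetonitrile in place of the gas phase moves the barrier, counted from the reactant at its lowest located minimum, by 0.7 kcal/mol: the two values count as about the same. At B3LYP-D3(BJ)/def2-SVP, in electronic energy, the SMD (solvation model based on density) continuum model of toluene in place of the gas phase moves the barrier, counted from the reactant at its lowest located minimum, by 0.2 kcal/mol: the two values count as about the same.

How much hangs on the method? One set of structures, the saddle point and the minima on both sides as optimised at B3LYP-D3(BJ)/def2-SVP, gives a barrier in electronic energy above the reactant at its lowest located minimum in the gas phase of 42.1 kcal/mol at B3LYP-D3(BJ)/def2-SVP, 42.1 kcal/mol at B3LYP-D3(BJ)/def2-TZVP, 49.0 kcal/mol at M06-2X/def2-TZVP, 44.7 kcal/mol at PBE0-D3(BJ)/def2-TZVP and 51.3 kcal/mol at ωB97M-V/def2-TZVP. The blind forecast of 39.0 kcal/mol for the barrier in electronic energy above the reactant at its lowest located minimum at ωB97M-V/def2-TZVP//B3LYP-D3(BJ)/def2-SVP in the gas phase was 12.3 kcal/mol too low.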